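Two bonds have to be made in `[CH:3]#[N+:6][NH-:7].COC[C:4]#[CH:8]>>COC[c:4]1[nH:7][n:6][cH:3][cH:8]1`: C3-C8 and N7-C4. No bond has to be broken outright. C3-N6, a triple bond as drawn, drops to a double bond, and C8-C4, the triple bond of the alkyne, drops to a double bond as well. N6-N7 is drawn as a single bond on both sides of the arrow.

The three-atom reactant is the parent nitrile imine, a chain of C3, N6 and N7. C3 carries one hydrogen and a triple bond to N6; N6 bears the formal positive charge; N7 carries one hydrogen and the formal negative charge. The other reactant is methyl propargyl ether, a terminal alkyne. C8 is its terminal carbon and carries one hydrogen, while C4 is its internal carbon and bears a methylene group, which leads through an oxygen atom to a methyl group.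

The ends of the chain, C3 and N7, are the atoms that take up new bonds, and the two alkyne carbons are their partners. Two pairings are open to these four atoms. The drawn product has C3 joined to the terminal C8 and N7 joined to the internal C4, so the methoxymethyl group comes to stand on the ring carbon next to N7. At the transition state the reacting atoms form a ring of five atoms.

The product is a pyrazole. Its ring runs C4, N7, N6, C3, C8 and back to C4, with N6 between C3 and N7 and with C8 between C3 and C4. N7 keeps its hydrogen, C3 and C8 each keep theirs, and the product carries no formal charge.

No structure was relaxed in a solvent: each number there rests on single points at the gas-phase geometries and is set against the gas phase; energies are electronic, at B3LYP-D3(BJ)/def2-SVP, the barrier counted from the complex of the two partners; 0.5 kcal/mol or less counts as about the same. For this cycloaddition the calculation gives a barrier of 8.3 kcal/mol in the gas phase. In acetonitrile the conductor-like model raises the barrier by 1.0 kcal/mol and SMD raises it by 0.9 kcal/mol. In toluene the conductor-like model raises the barrier by 0.6 kcal/mol and SMD raises it by 0.4 kcal/mol: the second counts as about the same as in the gas phase. Between the two solvents in the conductor-like model the barrier differs by 0.4 kcal/mol, which counts as about the same. By charge is meant the IAO charge. The labelled atoms are C3, N6 and N7 of the nitrile imine and C4 and C8 of the alkyne: at them C3-C8 and N7-C4 form, C3-N6 and C8-C4 drop to double bonds, and N6-N7 stands single as drawn on both sides. At the transition state the labelled atoms bear 0.18 e less charge, signs aside, than at the reactant end of the path. In every 100 steps computed alike whose labelled atoms bear over 0.10 e less charge, signs aside, at the transition state, acetonitrile in the conductor-like model lowers the barrier in 31, raises it in 33 and leaves it about the same in 36: this step belongs to the 33 with the higher barrier; in SMD acetonitrile raises this step's barrier.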